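Problem. Take the addition `C[C:9]#[N:3].C=[C:1]=[NH:7]>>C=[C:1]1[N:3]=[C:9](C)[NH:7]1`, in which two molecules give one four-membered ring. What follows is electronic energy at B3LYP-D3/TZVP in the gas phase wherever nothing else is named, with each barrier counted from the separate reactants, each as the data set optimised it on its own. The RGD1 data set reports no path followed from this saddle point at a DFT level; it assigned the saddle point to this reaction with a trained classifier; the energies, at B3LYP-D3/TZVP, are the set's own, and the bond orders and charges are ours, at B3LYP-D3(BJ)/def2-SVP on the set's geometries. How high is the barrier, and how long are the two forming bonds, C9-N7 and N3-C1, at the transition state?

Solution. What has to be known before any number is asked for? The drawn structures come before everything else. The reactant `C[C:9]#[N:3]` holds a methyl group on C9, and C9 is triply bonded to N3. The reactant `C=[C:1]=[NH:7]` holds a methylene end doubly bonded to C1, and C1 is doubly bonded to N7, which bears one hydrogen. In the product `C=[C:1]1[N:3]=[C:9](C)[NH:7]1`, C1, N3, C9 and N7 make up a ring of four atoms.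

Which bonds change between these pictures? C9-N7 forms. N3-C1 forms. The triple bond C9-N3 is drawn as a double bond in the product, and the double bond N7-C1 drops to a single bond. The methylene end on C1 and the methyl group on C9 are drawn alike on both sides. The four reacting atoms form a ring of four at the saddle point too.

How close have the two pairs of atoms come at the saddle point? The calculation gives C9-N7 at 2.24 Å and N3-C1 at 1.51 Å at the transition state.

A distance alone does not say how much bonding there is, so a second measure is needed: by bond order is meant the Wiberg bond order in the IAO basis, by charge the IAO charge, at B3LYP-D3(BJ)/def2-SVP on the data set's geometries. Which of the two new bonds has come further? On this measure the bond order of N3-C1 at the transition state, 0.83, is larger than that of C9-N7, 0.28. As shares of each bond's own change, C9-N7 stands at 26% of its change in bond order at the transition state, and N3-C1 stands at 81% of its change in bond order. What of the two bonds that give up bond order? The calculation gives a C9-N3 bond order of 2.27 and an N7-C1 bond order of 1.43.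

Where does the saddle point stand between the two sides? Here on average the two forming bonds stand at 53% of their change in bond order, and the transition state is central.

How is charge spread over the unequal ring? The calculation gives C9 with a charge of 0.32 e at the transition state and N7 with a charge of -0.61 e for the pair at the long contact. For the other pair it gives N3 with a charge of -0.17 e and C1 with a charge of 0.24 e.

Now the energies. How high is the climb? The calculation gives a barrier of 52.9 kcal/mol in electronic energy at B3LYP-D3/TZVP in the gas phase (above the separate reactants, each as the data set optimised it on its own). How do the two sides compare? The calculation gives a 4.5 kcal/mol reaction energy in electronic energy at B3LYP-D3/TZVP in the gas phase (between the molecules of the two sides, each as the data set optimised it on its own). And what does the way back cost? For that the calculation gives a 48.4 kcal/mol reverse barrier in electronic energy at B3LYP-D3/TZVP in the gas phase (above the product as the data set optimised it on its own).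

The answer: a barrier of 52.9 kcal/mol in electronic energy at B3LYP-D3/TZVP in the gas phase (above the separate reactants, each as the data set optimised it on its own); C9-N7 at 2.24 Å and N3-C1 at 1.51 Å at the transition state.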